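`Cl[C:7]#[N+:4][N-:6]c1ccccc1.C[C:8]#[CH:2]>>C[c:8]1[c:7](Cl)[n:4][n:6](-c2ccccc2)[cH:2]1`

`Cl[C:7]#[N+:4][N-:6]c1ccccc1.OC[C:8]#[CH:2]>>OC[c:8]1[c:7](Cl)[n:4][n:6](-c2ccccc2)[cH:2]1`

Taken from left to right as drawn, each of the two reactions is a 1,3-dipolar cycloaddition of a nitrile imine to an alkyne.

One group is swapped between the two: the alkyne of the methyl member carries a methyl group on C8, and the alkyne of the hydroxymethyl member carries a hydroxymethyl group on that carbon. The left-hand side of each reaction has two separate molecules: that alkyne, with hydrogen on its terminal carbon C2, and the nitrile imine `Cl[C:7]#[N+:4][N-:6]c1ccccc1`. In the nitrile imine, chlorine sits on C7, C7 is triply bonded to N4, and N4 is joined to N6, which bears the phenyl ring. N4 carries a positive formal charge and N6 a negative one. The right-hand side of each reaction has one neutral molecule, a pyrazole whose five-membered ring is made up of C8, C7, N4, N6 and C2. Two bonds form in both reactions: C7-C8 and N6-C2. The triple bonds C7-N4 and C8-C2 are gone, and each of those atom pairs stays joined by a ring bond. The changed group is attached directly to C8 on both sides, an atom whose bonds change. On the right-hand side, C8 is a ring carbon between C2 and C7, and C7 holds the chlorine. The oxygen of the hydroxymethyl member stands one carbon away from C8.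

At neither level is a structure relaxed again: reactants and products stand as optimised at B3LYP-D3(BJ)/def2-SVP; what is compared throughout is the electronic reaction energy in the gas phase; both reaction energies are defined alike: the difference between the separate, relaxed molecules of the two sides, with the left-hand side subtracted; two reaction energies within 1.0 kcal/mol of each other are too close to call; otherwise the more negative one is named as the lower.

At B3LYP-D3(BJ)/def2-SVP the reaction energy of the methyl member is -112.3 kcal/mol and that of the hydroxymethyl member -115.1 kcal/mol: the hydroxymethyl member is lower in reaction energy by 2.8 kcal/mol.

The reaction energies at ωB97M-V/def2-TZVP are -115.5 kcal/mol (the methyl member) and -117.7 kcal/mol (the hydroxymethyl member): the hydroxymethyl member is lower in reaction energy by 2.2 kcal/mol.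

On paper, the hydroxymethyl member's reaction forwards and the methyl member's backwards add up to an exchange, whose energy is the hydroxymethyl member's reaction energy less the methyl member's.

On going from B3LYP-D3(BJ)/def2-SVP to ωB97M-V/def2-TZVP the reaction energy of the methyl member shifts by -3.2 kcal/mol, the one of the hydroxymethyl member by -2.6 kcal/mol; the difference between the two changes by 0.6 kcal/mol, from -2.8 kcal/mol to -2.2 kcal/mol.

The count for this class covers 190 pairs built from 199 reactions: this change of level shifts a reaction energy by 2.0 kcal/mol and the difference within a pair by 0.4 kcal/mol, median sizes; in eight pairs out of ten the difference changes by at most 1.1 kcal/mol; for the 136 pairs that can be ranked at B3LYP-D3(BJ)/def2-SVP, the ranking at ωB97M-V/def2-TZVP is the same in 126, reversed in none and too close to call in 10; the pairs counted for the class include this pair.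

Looking ahead to the next pair of this class, the difference at B3LYP-D3(BJ)/def2-SVP is kept as the estimate at ωB97M-V/def2-TZVP, with 1.1 kcal/mol either way covering eight cases out of ten; in 126 of the 136 ranked pairs the lower member stays the same; for a single reaction energy the median shift is 2.0 kcal/mol: at least twice a difference's 0.4 kcal/mol; what is measured is the change of level, not the error of either level.

This pair's own difference changes by 0.6 kcal/mol between the two settings, within the rule's 1.1 kcal/mol; the ranking is the same both times: the hydroxymethyl member lies lower at B3LYP-D3(BJ)/def2-SVP and at ωB97M-V/def2-TZVP.

How often such an estimate holds was counted on some computed cases of the class; for further cases it may hold less often.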